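The question is which bonds have to be made and broken in `F[C:3]([CH:4]=[CH2:2])=[CH2:7].c1ccc([C:6](c2ccccc2)=[S:1])cc1>>F[C:3]1=[CH:4][CH2:2][S:1][C:6](c2ccccc2)(c2ccccc2)[CH2:7]1`, and how this step stands in its class. As drawn, from left to right, this step is a hetero-Diels-Alder reaction of a diene with a thiocarbonyl compound. Two bonds form, C7-C6 and C2-S1. No link between two atoms is cut outright; what goes are three double bonds. C6-S1 drops to a single bond. C7-C3 drops to a single bond. C4-C2 drops to a single bond. C3-C4 rises to a double bond.

On the left stand two molecules. The diene `[CH2:2]=[CH:4][C:3](=[CH2:7])F` is a chain of four carbon atoms in the sequence C7, C3, C4, C2. C3 carries the fluorine atom, C4 carries one hydrogen atom, and C7 and C2 are methylene ends. The thiocarbonyl compound `[S:1]=[C:6](c1ccccc1)c1ccccc1` is thiobenzophenone, in which C6 carries two phenyl rings beside its sulfur atom S1. On the right stands one molecule, the product `F[C:3]1=[CH:4][CH2:2][S:1][C:6](c2ccccc2)(c2ccccc2)[CH2:7]1`. It contains a six-membered ring of five carbon atoms and one sulfur atom. Within that ring, S1 has C2 and C6 as its neighbours, and the two methylene groups C2 and C7 each link the new bonds to the C3-C4 unit. The neighbours of C6 in the product are S1, C7 and the two phenyl rings.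

The geometries come from B3LYP-D3(BJ)/def2-SVP and stay the same at both levels; electronic energies in the gas phase are used throughout; a reaction energy is the difference between the separate, relaxed molecules of the two sides. From M06-2X/def2-TZVP to ωB97M-V/def2-TZVP this step's reaction energy goes from -33.4 kcal/mol to -36.4 kcal/mol; the shift is -3.0 kcal/mol. Among the 160 steps counted for this class, the median shift is -2.8 kcal/mol, with eight of ten between -4.3 kcal/mol and -1.4 kcal/mol; this step is among those counted and lies inside that span. With a further step of this class in hand, take 2.8 kcal/mol off the value at M06-2X/def2-TZVP, and the result estimates that step's reaction energy at ωB97M-V/def2-TZVP, allowing 1.5 kcal/mol, as far as that span reaches from the median; the margin is on the shift between the two levels alone, not on how accurate either level is; the margin, 1.5 kcal/mol, is more than half of the median's 2.8 kcal/mol: the rule tells which way the reaction energy shifts rather than by how much. For this step the rule yields -33.4 kcal/mol less 2.8 kcal/mol, that is -36.2 kcal/mol, against -36.4 kcal/mol at ωB97M-V/def2-TZVP, a gap of 0.2 kcal/mol, inside the margin; if the 2.8 kcal/mol is left out, the gap comes to 3.0 kcal/mol.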